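Before anything is claimed, what do the drawings say? Take the nitro member as drawn: `O=[N+]([O-])/[CH:9]=[CH:6]/[CH:4]=[CH2:3].O=C1OCC[C:8]1=[CH2:2]>>O=C1OCC[C@:8]12[CH2:3][CH:4]=[CH:6][C@@H:9]([N+](=O)[O-])[CH2:2]2`. Its first partner, `O=[N+]([O-])/[CH:9]=[CH:6]/[CH:4]=[CH2:3]`, is a chain of four carbons with the double bonds C3-C4 and C6-C9. C3 is a bare methylene carbon, and C9 carries the nitro group. The second partner, `O=C1OCC[C:8]1=[CH2:2]`, is a five-membered ring that holds an ester group. C8 is the ring atom next to the carbonyl carbon, and its double bond runs out of the ring to the methylene carbon C2. So one reacting atom of the ring partner has the carbonyl group beside it, and the other bears only hydrogens.

Which bonds have to change? Two bonds form, C3-C8 and C9-C2, and the reacting atoms make up a ring of six atoms at the transition state. As drawn, C8-C2, C3-C4 and C6-C9 each drop to a single bond, and C4-C6 rises to a double bond. All of this is common to the four members.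

What differs, then? The group on C9, which stands directly on a reacting atom, the one that must bond to C2. The ring partner stays the same, while the chain becomes `[CH2:3]=[CH:4]/[CH:6]=[CH:9]/Cl` in the chloro member, `[CH2:3]=[CH:4]/[CH:6]=[CH:9]/C` in the methyl member and `[CH2:3]=[CH:4]/[CH:6]=[CH:9]/Br` in the bromo member. Read as drawn, the four fall into three kinds. In chloro and bromo a halogen atom is bonded to C9, in methyl a carbon, and in nitro a nitrogen with a formal positive charge that bears two oxygens, one of them with a formal negative charge.

What should that group do to the climb? The forecaster reasoned that the reaction would be driven by the diene donating electron density to the ester-bearing partner. It reasoned that methyl would be the best donor and would give the lowest barrier. The forecaster judged that the halogens would sit behind methyl, since they should withdraw inductively. The forecaster expected that bromo would stand below chloro, since bromine was thought to be the softer substituent. The forecaster argued that nitro would pull density out of the diene and that this loss would give it the highest barrier.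

Those are claims, and a sceptic asks for the height of each barrier. Here the level is ωB97M-V/def2-TZVP//B3LYP-D3(BJ)/def2-SVP in the gas phase, energies are told in electronic energy and a barrier is measured from the separated molecules, save where something else is named. The sequence of the four: the blind forecast that the barriers would rise in the order the methyl member, the bromo member, the chloro member and the nitro member stays open: the calculation does not settle it: in rising order of the barrier in electronic energy above the separated molecules at ωB97M-V/def2-TZVP//B3LYP-D3(BJ)/def2-SVP in the gas phase: the nitro member, 17.2 kcal/mol, and the methyl member, 17.4 kcal/mol, and the bromo member, 17.6 kcal/mol, and the chloro member, 17.7 kcal/mol, about the same. The spread comes to a range of 0.5 kcal/mol between the lowest and the highest value of the barrier in electronic energy above the separated molecules at ωB97M-V/def2-TZVP//B3LYP-D3(BJ)/def2-SVP in the gas phase in the series.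

Does anything else vary between the members? The first candidate is the energy of the whole reaction. First comes a reaction energy for the nitro member of -48.5 kcal/mol in electronic energy between the separate, relaxed molecules of the two sides at ωB97M-V/def2-TZVP//B3LYP-D3(BJ)/def2-SVP in the gas phase. Beside it stands a reaction energy for the chloro member of -49.1 kcal/mol in electronic energy between the separate, relaxed molecules of the two sides at ωB97M-V/def2-TZVP//B3LYP-D3(BJ)/def2-SVP in the gas phase. The calculation then has a reaction energy for the methyl member of -45.1 kcal/mol in electronic energy between the separate, relaxed molecules of the two sides at ωB97M-V/def2-TZVP//B3LYP-D3(BJ)/def2-SVP in the gas phase. The fourth value is a reaction energy for the bromo member of -49.9 kcal/mol in electronic energy between the separate, relaxed molecules of the two sides at ωB97M-V/def2-TZVP//B3LYP-D3(BJ)/def2-SVP in the gas phase.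

A reaction energy describes the two ends of the path. What of the saddle point itself? The bond orders are of Wiberg's kind, in the IAO basis and the charges are IAO charges, at B3LYP-D3(BJ)/def2-SVP. The plainest question concerns the distances between the reacting carbons. The optimised structure has 2.40 Å for C3-C8 and 2.14 Å for C9-C2 at the transition state of the nitro member. C3-C8 at the transition state of the chloro member, 2.40 Å, is longer than C9-C2, 2.13 Å. Next to these stand 2.42 Å for C3-C8 and 2.12 Å for C9-C2 at the transition state of the methyl member and 2.41 Å for C3-C8 and 2.14 Å for C9-C2 at the transition state of the bromo member.

A distance is one measure, and the bond orders give a second. Counted that way, C3-C8 stands at 30% of its change in bond order at the transition state of the nitro member, and C9-C2 stands at 41% of its change in bond order. Then C3-C8 stands at 29% of its change in bond order at the transition state of the chloro member, and C9-C2 stands at 41% of its change in bond order. Further, C3-C8 stands at 28% of its change in bond order at the transition state of the methyl member, and C9-C2 stands at 43% of its change in bond order. The fourth pair: C3-C8 stands at 29% of its change in bond order at the transition state of the bromo member, and C9-C2 stands at 41% of its change in bond order. Where on the path does that place the saddle point? The transition state is early in all four members.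

One quantity remains to be asked about, the charge on the atom that carries the varied group. In rising order of the charge on C9 at the transition state: the bromo member, -0.17 e; the chloro member, -0.11 e; the methyl member, -0.08 e, and the nitro member, -0.08 e, about the same.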